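`O=c1o[cH:2][c:7](C(F)(F)F)[cH:9][cH:3]1.Br[C:5]#[CH:1]>>O=C1O[C@@H:2]2[C:7](C(F)(F)F)=[CH:9][C@H:3]1[CH:1]=[C:5]2Br`

`O=c1o[cH:2][c:7](C(F)(F)F)[cH:9][cH:3]1.[CH:1]#[CH:5]>>O=C1O[C@@H:2]2[C:7](C(F)(F)F)=[CH:9][C@H:3]1[CH:1]=[CH:5]2`

The two reactions shown share their class: either one, taken from left to right as drawn, is a Diels-Alder reaction of a 2-pyrone with an alkyne.

Both members share the same ring on the left-hand side: six-membered, built from five carbon atoms and one oxygen atom, with the trifluoromethyl group on C7. The ring oxygen is bonded to C2 and to a carbonyl carbon, and that carbonyl carbon is bonded to C3. The second molecule on the left-hand side is an alkyne with the triple bond C1-C5. The right-hand side of each reaction is one bicyclic molecule, in which C2 and C3 are joined by three bridges of two atoms each: C7 and C9, C5 and C1, and the ring oxygen with the carbonyl carbon. Two bonds are new on the right-hand side, C3-C1 and C2-C5, and no bond between two atoms is gone. C3-C9 and C7-C2 drop to single bonds, C9-C7 rises to a double bond, and C1-C5 is a double bond on the right-hand side. The one group that is changed stands on C5: the bromo member has a bromine atom there, the hydrogen member a hydrogen atom. C5 is itself an atom whose bonds change. On the left-hand side the group stands on one end of the triple bond, and on the right-hand side on the carbon of the C1-C5 double bond that is bonded to C2.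

The four reaction energies are electronic energies, computed for the gas phase; which member has the lower, that is the more negative, reaction energy is said only for differences above 1.0 kcal/mol; one definition serves both members: right-hand side less left-hand side, taken between the separate, relaxed molecules of the two sides; at neither level is a structure relaxed again: reactants and products stand as optimised at B3LYP-D3(BJ)/def2-SVP.

For the reaction energy at B3LYP-D3(BJ)/def2-SVP the calculation returns -43.6 kcal/mol for the bromo member and -39.7 kcal/mol for the hydrogen member: a difference of 3.9 kcal/mol, and the bromo member lies lower.

The reaction energies at ωB97M-V/def2-TZVP are -45.4 kcal/mol (the bromo member) and -41.0 kcal/mol (the hydrogen member), so that the bromo member lies 4.4 kcal/mol lower.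

The hydrogen member's reaction energy less the bromo member's equals the energy of an exchange on paper, in which the hydrogen member's reaction runs forwards and the bromo member's backwards.

The shifts from B3LYP-D3(BJ)/def2-SVP to ωB97M-V/def2-TZVP are -1.8 kcal/mol (the bromo member) and -1.3 kcal/mol (the hydrogen member); the difference between the two changes by 0.5 kcal/mol, from +3.9 kcal/mol to +4.4 kcal/mol.

From 320 reactions of this class 550 pairs were formed and counted: this change of level shifts a reaction energy by 2.0 kcal/mol and the difference within a pair by 0.4 kcal/mol, median sizes; in eight pairs out of ten the difference changes by at most 0.9 kcal/mol; a lower member is named at B3LYP-D3(BJ)/def2-SVP in 430 pairs; at ωB97M-V/def2-TZVP that member stays lower in 405, gives way in none, and the call is too close in 25; this pair was itself counted for the class.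

On a further pair from this class, the difference at ωB97M-V/def2-TZVP can be put equal to the one at B3LYP-D3(BJ)/def2-SVP, a rule that is off by 0.9 kcal/mol or less eight times out of ten; the lower member stays the lower in 405 of 430 pairs that can be ranked; one reaction energy alone shifts by 2.0 kcal/mol in the median, at least double the 0.4 kcal/mol of a difference; the accuracy of either level is not what these counts test.

This pair's own difference changes by 0.5 kcal/mol between the two settings, within the rule's 0.9 kcal/mol; at B3LYP-D3(BJ)/def2-SVP as at ωB97M-V/def2-TZVP, the lower reaction energy belongs to the bromo member.

How often such an estimate holds was counted on some computed cases of the class; for further cases it may hold less often.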